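The reactant `C/[CH:6]=[C:4](N)/[CH:2]=[C:8](/C)N` is an open chain of four reacting carbon atoms, C6, C4, C2 and C8, drawn with double bonds at both ends and a single bond in the middle. C6 carries a methyl group and a hydrogen atom. C4 carries an amino group. C2 carries only hydrogen. C8 carries both a methyl group and an amino group. The product `C[CH:6]1[C:4](N)=[CH:2][C:8]1(C)N` holds the same four carbon atoms in a ring of four, so the two ends of the chain are joined to each other.

The drawn structures fix the bookkeeping. C8-C6 forms and closes the ring. C4-C6 drops to a single bond. C4-C2 rises to a double bond. C8-C2 drops to a single bond. In the product C8 is bonded to four groups that are all different from hydrogen, namely the methyl group, the amino group and two ring carbon atoms, while C6 keeps its hydrogen atom next to its methyl group. The reacting atoms at the transition state form a ring of four atoms, the same ring that the product keeps.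

Four questions are open. Do the four bonds change in a single sweep or in separate phases? Where on the path does the transition state lie? How high is the barrier? How long is the closing bond at the points along the way?

Two conventions come in here. For the energies, barriers are counted from the minimum at the reactant end of the path; unless something else is named they are given in electronic energy, in the gas phase, at B3LYP-D3(BJ)/def2-SVP. For the bonding, the charges are IAO charges and the bond orders are of Wiberg's kind, in the IAO basis.

On the shape of the path the calculation finds that along the path the bonds change in one stage.

The path is then followed from the reactant end, with the eye on the distance between the two chain ends. According to the calculation, at 25% of the stretch of the path in which the bonds change the electronic energy at B3LYP-D3(BJ)/def2-SVP in the gas phase is 45.3 kcal/mol above the minimum at the reactant end of the path, with C8-C6 at 2.41 Å (bond order 0.23).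

The next thing to locate is the top of the profile. The calculation finds that the transition state lies at 49% of the stretch of the path in which the bonds change, and judged by how far the bond changes have come, the transition state is central. The ring-closing bond itself can be placed on the same scale: C8-C6 is half changed at 49% of the stretch of the path in which the bonds change.

For the height of the top, the calculation gives a barrier of 50.5 kcal/mol in electronic energy above the minimum at the reactant end of the path at B3LYP-D3(BJ)/def2-SVP in the gas phase. A single-point energy on the same geometries gives a barrier of 51.1 kcal/mol in electronic energy above the minimum at the reactant end of the path at ωB97M-V/def2-TZVP//B3LYP-D3(BJ)/def2-SVP in the gas phase.

Beyond the top, the quantity to watch is again the separation of C8 and C6 and the bond order between them. On the product side the calculation finds that at 73% of the stretch of the path in which the bonds change the electronic energy at B3LYP-D3(BJ)/def2-SVP in the gas phase is 44.4 kcal/mol above the minimum at the reactant end of the path, with C8-C6 at 1.99 Å (bond order 0.74).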